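At the reactant end of the path stands a single molecule, `C[S@](=O)CCCCl`, written with labels on the reacting atoms as `C[S@:8](=[O:5])[CH2:3][CH2:9]CCl`. The sulfur S8 carries a methyl group, the oxygen O5 and the methylene carbon C3. C3 is joined to C9, and C9 bears the hydrogen H9 and the chloromethyl group. The products are `C[S:8][OH:5]` and `ClC[CH:9]=[CH2:3]`. Reading one side against the other gives the list of changes. H9-O5 forms. H9-C9 breaks. C3-S8 breaks. C9-C3 rises to a double bond, and S8-O5 drops to a single bond. The hydrogen therefore passes from carbon to the oxygen on sulfur, the sulfur fragment leaves C3, and the two carbons keep an alkene between them; the chloromethyl group and the methyl group on sulfur are carried along as drawn.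

Three questions are open. How long are the changing bonds where the changes begin, and what is the energy there? Where on the path does the transition state lie, and how high? Does the hydrogen leave C9 while it binds to O5, or does one of these events come ahead of the other?

Two conventions are needed to follow the path: by bond order is meant the Wiberg bond order in the IAO basis, by charge the IAO charge. As for energies, barriers are counted from the minimum at the reactant end of the path; unless something else is named they are given in electronic energy, in the gas phase, at B3LYP-D3(BJ)/def2-SVP.

The place to look at the start is the gap between H9 and O5, set beside the two bonds that are to be given up. In the calculation, 2% into the stretch of the path in which the bonds change, the electronic energy at B3LYP-D3(BJ)/def2-SVP in the gas phase stands at 5.7 kcal/mol above the minimum at the reactant end of the path; H9-O5 is 1.99 Å long (bond order 0.05), H9-C9 is 1.11 Å long (0.88), C3-S8 is 1.95 Å long (0.81).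

The next thing to look for is the top of the profile. On the computed path, the transition state comes at 44% of the stretch of the path in which the bonds change. The climb to it comes out as a 24.2 kcal/mol barrier in electronic energy above the minimum at the reactant end of the path at B3LYP-D3(BJ)/def2-SVP in the gas phase. A single-point energy on the same geometries yields a 35.2 kcal/mol barrier in electronic energy above the minimum at the reactant end of the path at ωB97M-V/def2-TZVP//B3LYP-D3(BJ)/def2-SVP in the gas phase.

The hydrogen sits between two partners here, and the question of sequence concerns its two bonds. Followed through their bond orders, along the path H9-C9 and H9-O5 change together. The midpoints of the three changes can be located one by one: H9-C9 reaches half of its change at 43% of the stretch of the path in which the bonds change, H9-O5 reaches half of its change at 44% of that stretch, and C3-S8 reaches half of its change at 45% of that stretch.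

What remains is the product end, where the points of interest are the hydrogen now held by oxygen, its distance from the carbon it has left, and the separation of sulfur from C3. There, 98% into the stretch of the path in which the bonds change, the electronic energy at B3LYP-D3(BJ)/def2-SVP in the gas phase stands at 10.9 kcal/mol above the minimum at the reactant end of the path; H9-O5 is 0.98 Å long (bond order 0.80), H9-C9 is 1.98 Å long (0.06), C3-S8 is 2.89 Å long (0.08).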